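Start with what sits on the reacting atoms, which you can read straight off the drawing: `C[C:2](=O)[O:7]/[CH:9]=[CH:8]/N>>C[C:2](=O)[CH:8](N)[CH:9]=[O:7]`. Sorted by what happens to the bonds, this step stands with steps that start from one molecule, from a public data set, recomputed at one level, in which likewise a carbon-carbon bond forms, a carbon-oxygen bond breaks, a carbon-oxygen single bond becomes a double bond and a carbon-carbon double bond becomes a single bond. The sorting looks at the changing bonds and at which of them share an atom, at nothing beyond in the molecule; the members hold up to 10 non-hydrogen atoms. What is the reactant? It is an ester of acetic acid, with a carbon-carbon double bond on the oxygen side and an amino group at the end of that double bond. Which groups do you find at each labelled atom? C2 is the carbonyl carbon of the acetyl group: it bears a methyl group and a carbonyl oxygen, and its remaining bond runs to O7. O7 links C2 to C9. C9 carries one hydrogen and stands in a double bond to C8. C8 carries one hydrogen and the amino group. And what has to change on the way to the product? Four bonds do: C2-C8 forms, C2-O7 breaks, C9-O7 rises to a double bond and C9-C8 drops to a single bond. At the saddle point, C2, O7, C9 and C8 make up a ring of four atoms. What is new in the product? C8 bears the acetyl group through C2, beside its amino group and hydrogen, and C9 with O7 is an aldehyde group. Both barriers count from the minimum at the reactant end of the path, at B3LYP-D3(BJ)/def2-SVP in the gas phase, with geometries and harmonic frequencies of that level; in this class one molecule passes through the saddle point. The energy that vibrations keep at absolute zero, the zero-point energy, differs between starting point and saddle point: that difference is added to the electronic barrier. The electronic barrier of this step, 55.4 kcal/mol, becomes 53.9 kcal/mol with zero-point energy: the correction amounts to -1.5 kcal/mol. The class is counted over 79 steps: their median correction is -2.3 kcal/mol, and four in five of them fall between -3.1 kcal/mol and -1.4 kcal/mol; the step told here lies inside that range. With only the electronic barrier of a further step in hand: take off 2.3 kcal/mol, keep 0.9 kcal/mol as margin; at least four of five counted steps lay inside. The rule's answer for this step is 53.1 kcal/mol, the calculated barrier 53.9 kcal/mol; they part by 0.8 kcal/mol: inside the margin.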